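The forecaster thought of a dipolar cycloaddition as soon as it saw these two structures on the board. Let us draw them out: partner A is `C/[N:5]=[N+:2](/C)[O-:6]`, which bears N2, N5 and O6, and partner B is `[CH2:1]=[CH:4]C`, which bears C1 and C4. In partner A, N5 carries one methyl group and is double-bonded to N2. N2 carries the other methyl group and a formal positive charge, and it is bonded to O6, which carries a formal negative charge. In partner B, C4 carries the methyl group and C1 is the methylene end. Two bonds form, N5-C1 and O6-C4, and they close a five-membered ring of N5, N2, O6, C4 and C1. N5-N2 drops to a single bond, and C1-C4 drops to a single bond. We are looking at the exo transition state, with its ring of five reacting atoms.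

Before any numbers, let us follow the forecaster's reasoning. The forecaster expected both new bonds to close in a single step. It reasoned that the methyl group on C4 would impede the approach of O6. It expected O6-C4 to trail N5-C1 at the transition state, and it pictured a noticeably uneven geometry. The forecaster guessed a separate distance for each forming bond, with O6-C4 the longer of the two.

For the barrier, the forecaster judged this dipole to be a weak one. It argued that the two methyl groups on nitrogen would offer no conjugation. It assumed that propene would bring no activation of its own. It also expected an entropic cost for bringing the two partners together, and it reasoned that this cost would add to the barrier above their complex. As to the place of the transition state, the forecaster reasoned that the pi bonds of both partners would be only partly broken there. It concluded that the transition state should sit near the middle of the path.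

Now we turn to the calculation. Its saddle point has a single imaginary frequency of 484i cm-1. Let us take the two forming bonds in turn, and we begin on the nitrogen side. The optimised structure has N5-C1 at 2.05 Å at the transition state. The forecast of 2.15 Å for N5-C1 was 0.10 Å too long, which counts as a hit. On the oxygen side we find O6-C4 at 2.01 Å. For this second distance, the forecast of 2.30 Å for O6-C4 was 0.29 Å too long. In the finished ring we have N5-C1 at 1.47 Å at the product end of the path and O6-C4 at 1.43 Å.

Distances are one measure, and the board needs a second one. We now bring in the bonding, and by bond order is meant the Wiberg bond order in the IAO basis, by charge the IAO charge, at B3LYP-D3(BJ)/def2-SVP. The new bonds show N5-C1 with a bond order of 0.47 at the transition state and O6-C4 with a bond order of 0.41. The three bonds already present in the partners show N5-N2 with a bond order of 1.29, C1-C4 with a bond order of 1.43 and N2-O6 with a bond order of 1.20. Measured against the whole path, N5-C1 stands at 47% of its change in bond order, and O6-C4 stands at 43% of its change in bond order. The two forming bonds have made 45% of their change in bond order on average. On where the saddle point stands along the path, the blind forecast that the transition state would be central holds: this is a central transition state. Along the path the bonds change in one stage, and along the path N5-C1 and O6-C4 change together. N5-C1 makes up 57% of the stretching of the two forming bonds in the imaginary mode, and O6-C4 makes up 43% of the stretching of the two forming bonds in the imaginary mode.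

Next we write the orbitals of the separate partners beside each other. Partner A has the HOMO of partner A at -7.0 eV at B3LYP-D3(BJ)/def2-SVP and the LUMO of partner A at -1.1 eV at B3LYP-D3(BJ)/def2-SVP. Partner B has the HOMO of partner B at -7.0 eV at B3LYP-D3(BJ)/def2-SVP and the LUMO of partner B at 0.4 eV at B3LYP-D3(BJ)/def2-SVP. The gap from the HOMO of partner A to the LUMO of partner B at B3LYP-D3(BJ)/def2-SVP, 7.5 eV, is larger than the gap from the HOMO of partner B to the LUMO of partner A at B3LYP-D3(BJ)/def2-SVP, 5.9 eV. At the saddle point, partner B has given up 0.10 e of charge at the transition state, and partner A has taken up 0.10 e of charge at the transition state. Atom by atom, O6 has a charge of -0.48 e on O6 at the reactant end of the path and then a charge of -0.41 e on O6 at the transition state. For N5 the pair is a charge of -0.25 e on N5 at the reactant end of the path and a charge of -0.21 e on N5 at the transition state. On the carbon side, C1 has a charge of -0.31 e on C1 at the reactant end of the path and then a charge of -0.29 e on C1 at the transition state. C4 has a charge of -0.10 e on C4 at the reactant end of the path and then a charge of -0.05 e on C4 at the transition state.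

That leaves the energy of the step. We agree on one convention for it: energies are given in free energy (harmonic, 1 M) at ωB97M-V/def2-TZVP//B3LYP-D3(BJ)/def2-SVP in the gas phase, unless something else is named, and a barrier is counted from the complex of the two partners. Across the step the calculation gives a -6.7 kcal/mol reaction energy in free energy (harmonic, 1 M) between the minima at the two ends of the path at ωB97M-V/def2-TZVP//B3LYP-D3(BJ)/def2-SVP in the gas phase. The climb to the saddle point comes out as a 35.8 kcal/mol barrier in free energy (harmonic, 1 M) above the complex of the two partners at ωB97M-V/def2-TZVP//B3LYP-D3(BJ)/def2-SVP in the gas phase. The blind forecast of 29.0 kcal/mol for the barrier in free energy (harmonic, 1 M) above the complex of the two partners at ωB97M-V/def2-TZVP//B3LYP-D3(BJ)/def2-SVP in the gas phase was 6.8 kcal/mol too low.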